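The diazo partner `CC[C:4](C(=O)OC)=[N+:9]=[N-:1]` carries an ethyl group and an ester group on C4, with N9 and N1 running out from that carbon. The alkyne `Cl[C:8]#[CH:5]` bears chlorine on C8 and hydrogen on C5. As drawn, the reaction `CC[C:4](C(=O)OC)=[N+:9]=[N-:1].Cl[C:8]#[CH:5]>>CC[C@@:4]1(C(=O)OC)[N:9]=[N:1][CH:5]=[C:8]1Cl` joins C4 to C8 and N1 to C5. Two bonds form, C4-C8 and N1-C5, and a ring of five atoms closes in the product. C4-N9 drops to a single bond, and C8-C5 is triple in the alkyne and double in the ring. The methyl member, `CC[C:4](C(=O)OC)=[N+:9]=[N-:1].C[C:8]#[CH:5]>>CC[C@@:4]1(C(=O)OC)[N:9]=[N:1][CH:5]=[C:8]1C`, differs in one place: its alkyne `C[C:8]#[CH:5]` has a methyl group on C8 where the chloro member has chlorine. The diazo partner is identical in both. The varied group therefore stands directly on an atom that gains a bond in the step, and C5 lies next to that atom across the triple bond.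

The forecaster reasoned that the ester group would leave the diazo partner electron-poor and that the alkyne's highest occupied orbital would do the main work. It reasoned that a methyl group would raise this orbital by donation and make C8 a better partner for C4. The forecaster thought that chlorine would lower the alkyne's orbitals. It argued that chlorine's lone-pair donation and its acceptor role toward N1 would partly offset each other, while methyl would clearly help. The forecaster expected the methyl member to have the lower barrier and guessed a size for the gap.

Energies are given in electronic energy at ωB97M-V/def2-TZVP//B3LYP-D3(BJ)/def2-SVP in the gas phase, unless something else is named, and a barrier is counted from the separated molecules. On the direction of the effect, the blind forecast that the methyl member would have the lower barrier does not hold: the barrier in electronic energy above the separated molecules at ωB97M-V/def2-TZVP//B3LYP-D3(BJ)/def2-SVP in the gas phase for the chloro member, 17.1 kcal/mol, is lower than that for the methyl member, 19.0 kcal/mol. The blind forecast of 1.5 kcal/mol for the gap by which the methyl member would lie below the other, both barriers taken in electronic energy above the separated molecules at ωB97M-V/def2-TZVP//B3LYP-D3(BJ)/def2-SVP in the gas phase, came out 3.4 kcal/mol too large. In the calculation, with chlorine in place of the methyl group on C8, the barrier in electronic energy above the separated molecules at ωB97M-V/def2-TZVP//B3LYP-D3(BJ)/def2-SVP in the gas phase of the chloro member lies 1.9 kcal/mol below that of the methyl member.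

Turning to the computed transition states, the bond to ask about is C4-C8, which ends on the atom bearing the varied group, and beside it N1-C5. The charges are IAO charges and the bond orders are of Wiberg's kind, in the IAO basis, at B3LYP-D3(BJ)/def2-SVP. At the transition state of the methyl member, N1-C5 and C4-C8 are about equally far along. On how evenly the two forming bonds change in each member, the synchronicity at the transition state of the chloro member, 0.93, is smaller than that at the transition state of the methyl member, 0.99. The atom that carries the varied group is C8 itself, and there the charge on C8 at the transition state of the chloro member, -0.13 e, is more negative than that at the transition state of the methyl member, -0.04 e. Elsewhere in the reacting atoms, the two members are about the same in the mean share of their change in bond order that the two forming bonds have made, the charge on C4, the charge on N1 and the charge on C5, all at the transition state. As for the place of the saddle point on the path, the transition state is early in both members.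

The step ends in the ring `CC[C@@]1(C(=O)OC)N=NC=C1Cl` for the chloro member and `CC[C@@]1(C(=O)OC)N=NC=C1C` for the methyl member. Computed from end to end, the reaction energy in electronic energy between the separate, relaxed molecules of the two sides at ωB97M-V/def2-TZVP//B3LYP-D3(BJ)/def2-SVP in the gas phase for the chloro member, -53.5 kcal/mol, is lower than that for the methyl member, -48.5 kcal/mol. One further pair of barriers closes the comparison, and here the barrier in electronic energy above the separated molecules at B3LYP-D3(BJ)/def2-SVP in the gas phase for the methyl member, 14.8 kcal/mol, is higher than that for the chloro member, 13.0 kcal/mol.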